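`FC(F)(F)[C:8]#[N+:4][O-:3].C[C:1](C1CC1)=[S:6]`

Two bonds have to be made, C8-S6 and O3-C1, and the labelled reaction places them: `FC(F)(F)[C:8]#[N+:4][O-:3].C[C:1](C1CC1)=[S:6]>>C[C@@:1]1(C2CC2)[O:3][N:4]=[C:8](C(F)(F)F)[S:6]1`. As drawn, from left to right, this step is a 1,3-dipolar cycloaddition of a nitrile oxide to a thiocarbonyl group. The left side holds two molecules. The nitrile oxide carries a trifluoromethyl group on C8, and C8 is joined to N4 by a triple bond; N4 bears a formal positive charge and is singly bonded to O3, which bears a formal negative charge. The thiocarbonyl compound has a methyl group and a cyclopropyl group on C1, and C1 is doubly bonded to S6. The right side holds one molecule, a five-membered ring of C1, O3, N4, C8 and S6, and it carries no formal charges. C8-S6 joins the sulfur of the thiocarbonyl compound to the carbon that bears the trifluoromethyl group. O3-C1 joins the oxygen of the nitrile oxide to the carbon that bears the methyl and cyclopropyl groups. No pair of atoms is parted on the product side: S6-C1 drops to a single bond, and C8-N4, triple on the left, is a double bond on the right. In the product C1 has four different substituents, and the drawing gives it one configuration. One set of geometries, optimised at B3LYP-D3(BJ)/def2-SVP, serves both levels; electronic energies in the gas phase are used throughout; each reaction energy is taken between the separate, relaxed molecules of the two sides. This step's reaction energy reads -41.3 kcal/mol at B3LYP-D3(BJ)/def2-SVP and -49.5 kcal/mol at ωB97M-V/def2-TZVP; that is a shift of -8.2 kcal/mol. Within the class, over 71 counted steps, the same change of level shifts the reaction energy by -7.5 kcal/mol in the median, by -9.4 kcal/mol to -6.5 kcal/mol in eight of ten; this step is among those counted and lies inside that span. For a further step of this class, the estimate of the reaction energy at ωB97M-V/def2-TZVP is the value at B3LYP-D3(BJ)/def2-SVP less 7.5 kcal/mol, with a margin of 1.9 kcal/mol, that span's farthest reach from its median; such a margin covers the move from one level to the other and says nothing of the error left at the second. Worked on this step, -41.3 kcal/mol less 7.5 kcal/mol makes -48.8 kcal/mol; at ωB97M-V/def2-TZVP the calculation gives -49.5 kcal/mol, 0.7 kcal/mol away, inside the margin.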